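Here is the step in front of me: `C/[CH:5]=[CH:3]/[CH-:2][N+:1]#[C:4]c1ccc([N+](=O)[O-])cc1>>C[C@@H:5]1[CH:3]=[CH:2][N:1]=[C:4]1c1ccc([N+](=O)[O-])cc1`.

I read the groups off the atoms. C5 carries a methyl group and is double-bonded to C3. C3 is joined to C2, the carbon drawn with the negative charge. C2 is bonded to N1, which bears the positive charge. N1 is triple-bonded to C4. C4 carries a phenyl ring with a nitro group para to it. That makes a chain of five atoms, with C5 at one end and C4 at the other.

Now the product. C4-C5 forms, so the chain closes into a ring. Counting C5, C3, C2, N1 and C4, the product has a five-membered ring. C3-C5 drops to a single bond. C2-C3 rises to a double bond. C4-N1 drops to a double bond. The formal charges on C2 and N1 are gone in the drawing of the product.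

As drawn, from left to right, this step is a 1,5-electrocyclisation of a C-vinyl nitrile ylide.

Next I need the geometry. The saddle point and the minima on both sides were optimised at B3LYP-D3(BJ)/def2-SVP, and every other level here is a single point on those geometries. So I have questions. How high is the barrier? How far does that number differ from level to level? What is the reaction energy at each level?

What follows is electronic energy at B3LYP-D3(BJ)/def2-SVP in the gas phase, with each barrier counted from the reactant at its lowest located minimum, wherever nothing else is named.

I take the shifts one level at a time. I start with the level that shares its functional with the geometry's own. For that pair, in electronic energy in the gas phase, the change from B3LYP-D3(BJ)/def2-SVP to B3LYP-D3(BJ)/def2-TZVP//B3LYP-D3(BJ)/def2-SVP moves the barrier, counted from the reactant at its lowest located minimum, by 0.5 kcal/mol: the two values count as about the same.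

Next comes another functional, taken with two basis sets. With the first of them, in electronic energy in the gas phase, the change from B3LYP-D3(BJ)/def2-SVP to M06-2X/6-311+G(d,p)//B3LYP-D3(BJ)/def2-SVP lowers the barrier, counted from the reactant at its lowest located minimum, by 1.2 kcal/mol. With the second, in electronic energy in the gas phase, the change from B3LYP-D3(BJ)/def2-SVP to M06-2X/def2-TZVP//B3LYP-D3(BJ)/def2-SVP moves the barrier, counted from the reactant at its lowest located minimum, by 0.2 kcal/mol: the two values count as about the same.

A third functional remains. There, in electronic energy in the gas phase, the change from B3LYP-D3(BJ)/def2-SVP to ωB97M-V/def2-TZVP//B3LYP-D3(BJ)/def2-SVP lowers the barrier, counted from the reactant at its lowest located minimum, by 4.0 kcal/mol.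

Now I want the barriers themselves, in that same order of levels. With the saddle point and the minima on both sides kept as optimised at B3LYP-D3(BJ)/def2-SVP, the barrier in electronic energy above the reactant at its lowest located minimum in the gas phase comes to 12.5 kcal/mol at B3LYP-D3(BJ)/def2-SVP, 12.0 kcal/mol at B3LYP-D3(BJ)/def2-TZVP, 11.3 kcal/mol at M06-2X/6-311+G(d,p), 12.7 kcal/mol at M06-2X/def2-TZVP and 8.5 kcal/mol at ωB97M-V/def2-TZVP.

I turn to the other end of the path, the product against the reactant, and keep the same order. The calculation gives a reaction energy of -39.5 kcal/mol at B3LYP-D3(BJ)/def2-SVP in the gas phase, in electronic energy, between the reactant and the product, each at its lowest located minimum. Next comes a reaction energy of -38.1 kcal/mol at B3LYP-D3(BJ)/def2-TZVP//B3LYP-D3(BJ)/def2-SVP in the gas phase, in electronic energy, between the reactant and the product, each at its lowest located minimum. Then I have a reaction energy of -47.4 kcal/mol at M06-2X/6-311+G(d,p)//B3LYP-D3(BJ)/def2-SVP in the gas phase, in electronic energy, between the reactant and the product, each at its lowest located minimum. The same two minima show a reaction energy of -45.2 kcal/mol at M06-2X/def2-TZVP//B3LYP-D3(BJ)/def2-SVP in the gas phase, in electronic energy, between the reactant and the product, each at its lowest located minimum. Finally I reach a reaction energy of -50.2 kcal/mol at ωB97M-V/def2-TZVP//B3LYP-D3(BJ)/def2-SVP in the gas phase, in electronic energy, between the reactant and the product, each at its lowest located minimum.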